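`c1ccc([CH:4]=[N+:1]=[N-:9])cc1.c1cc([C:5]#[CH:2])ccn1`

The ring in which the bonds change has five atoms: C4, N1 and N9 from one partner, C5 and C2 from the other. The reaction as drawn is `c1ccc([CH:4]=[N+:1]=[N-:9])cc1.c1cc([C:5]#[CH:2])ccn1>>c1ccc([C@@H:4]2[N:1]=[N:9][CH:2]=[C:5]2c2ccncc2)cc1`. As drawn, from left to right, this step is a 1,3-dipolar cycloaddition of a diazo compound to an alkyne. The diazo compound is `c1ccc([CH:4]=[N+:1]=[N-:9])cc1`. In it, C4 carries a hydrogen and a phenyl ring and is doubly bonded to N1, which bears the formal positive charge, while N9 at the terminus bears the formal negative charge. The alkyne is `c1cc([C:5]#[CH:2])ccn1`. Here C5 carries a pyridine ring, attached through the ring carbon opposite the ring nitrogen, and C2 is the terminal carbon with its hydrogen. The two outer atoms of the chain C4, N1, N9 are the ones that gain new partners. Two bonds form, C4-C5 and N9-C2, and they close the ring. The drawn product is `c1ccc([C@@H:4]2[N:1]=[N:9][CH:2]=[C:5]2c2ccncc2)cc1`. In it, C4 is a saturated ring carbon bearing the hydrogen and the phenyl ring, N1 and N9 are joined by a double bond, and C2 and C5 are joined by a double bond with the pyridine ring on C5. C4-N1 drops to a single bond. C5-C2, triple in the alkyne, is double in the ring.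

For the energies, energies are given in electronic energy at B3LYP-D3(BJ)/def2-SVP in the gas phase and a barrier is counted from the complex of the two partners, unless something else is named. For the bonds, by bond order is meant the Wiberg bond order in the IAO basis. The atoms to look at along the path are C4 and C5, then N9 and C2. Once 25% of the stretch of the path in which the bonds change lies behind, the electronic energy at B3LYP-D3(BJ)/def2-SVP in the gas phase has come to 17.8 kcal/mol above the complex of the two partners; C4-C5 measures 2.42 Å (bond order 0.17), N9-C2 measures 2.23 Å (0.23). Where does the transition state lie? The transition state lies at 34% of the stretch of the path in which the bonds change. How high is it? The calculation gives a barrier that comes to 18.8 kcal/mol in electronic energy above the complex of the two partners at B3LYP-D3(BJ)/def2-SVP in the gas phase. Beside it stands a barrier that comes to 21.0 kcal/mol in electronic energy above the complex of the two partners at ωB97M-V/def2-TZVP//B3LYP-D3(BJ)/def2-SVP in the gas phase. How far have the two forming bonds come at that point? The two forming bonds have made 28% of their change in bond order at the transition state, on average: by that measure (under 40% early, over 60% late) it is early; where it lies on the way, in per cent of the stretch, is another measure. The path has a single stage. The pairs C4, C5 and N9, C2 are the ones to read again. Once 98% of the stretch of the path in which the bonds change lies behind, the electronic energy at B3LYP-D3(BJ)/def2-SVP in the gas phase has come to 31.0 kcal/mol below the complex of the two partners; C4-C5 measures 1.57 Å (bond order 0.94), N9-C2 measures 1.48 Å (1.06). The path goes on beyond the point at 98% of that stretch: the energy there is still 10.2 kcal/mol above the minimum at the product end of the path. For the whole step the calculation finds a reaction energy that comes to -41.2 kcal/mol in electronic energy between the minima at the two ends of the path at B3LYP-D3(BJ)/def2-SVP in the gas phase.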